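`N/[CH:3]=[C:7](/N)[C@H:4](N)[C:9](=O)O`

Two bonds to C9, the carbon of the carboxylic acid group, carry this step: C4-C9 breaks and C9-C3 forms. In the reactant `N/[CH:3]=[C:7](/N)[C@H:4](N)[C:9](=O)O` the acid group stands on C4, a saturated carbon that also bears an amino group, and C4 is joined through C7 to the alkene carbon C3. In the product `N[C@@H:3]([C:9](=O)O)/[C:7](N)=[CH:4]\N` the acid group stands on C3. The drawn structures show what goes with this migration. C4-C7 rises to a double bond, and C7-C3 drops to a single bond, so the alkene moves across C7 while the acid group travels the opposite way along the three-carbon chain. Each of the three carbons keeps its amino group throughout. Written without labels, the product `N/C=C(/N)[C@@H](N)C(=O)O` has the same connectivity as the reactant `N/C=C(/N)[C@H](N)C(=O)O` and differs from it in the configuration at the saturated carbon. At the saddle point the reacting atoms C3, C7, C4 and C9 form a ring of four atoms.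

The questions left open by the structures are quantitative. How high is the barrier for moving a carbon substituent across such a ring? What energy separates two end points of identical connectivity? And how does each answer depend on the level at which the energy is evaluated? A convention is needed before any energy is quoted: barriers are counted from the minimum at the reactant end of the path; unless something else is named they are given in electronic energy, in the gas phase, at B3LYP-D3(BJ)/def2-SVP. All geometries were optimised at B3LYP-D3(BJ)/def2-SVP, and the remaining levels are single points on them.

For the migration of C9 the geometry's own level yields a 58.3 kcal/mol barrier in electronic energy above the minimum at the reactant end of the path at B3LYP-D3(BJ)/def2-SVP in the gas phase. Between the end points stands a -1.1 kcal/mol reaction energy in electronic energy between the minima at the two ends of the path at B3LYP-D3(BJ)/def2-SVP in the gas phase.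

The next level to consider returns a 57.9 kcal/mol barrier in electronic energy above the minimum at the reactant end of the path at M06-2X/def2-TZVP//B3LYP-D3(BJ)/def2-SVP in the gas phase. As to the shift, going from B3LYP-D3(BJ)/def2-SVP to M06-2X/def2-TZVP//B3LYP-D3(BJ)/def2-SVP, in electronic energy in the gas phase, moves the barrier, counted from the minimum at the reactant end of the path, by 0.4 kcal/mol, which counts as about the same. The accompanying energy balance is a -0.3 kcal/mol reaction energy in electronic energy between the minima at the two ends of the path at M06-2X/def2-TZVP//B3LYP-D3(BJ)/def2-SVP in the gas phase.

The third level assigns to the same step a 57.5 kcal/mol barrier in electronic energy above the minimum at the reactant end of the path at ωB97M-V/def2-TZVP//B3LYP-D3(BJ)/def2-SVP in the gas phase. It is accompanied by a -0.3 kcal/mol reaction energy in electronic energy between the minima at the two ends of the path at ωB97M-V/def2-TZVP//B3LYP-D3(BJ)/def2-SVP in the gas phase. Against the level of the geometry, going from B3LYP-D3(BJ)/def2-SVP to ωB97M-V/def2-TZVP//B3LYP-D3(BJ)/def2-SVP, in electronic energy in the gas phase, moves the barrier, counted from the minimum at the reactant end of the path, by 0.8 kcal/mol, which counts as about the same.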